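Exam question: follow the addition of the ylide `[CH2-]/[N+](C)=C/c1ccc([N+](=O)[O-])cc1` to the alkyne `C#CCl` along its path from the reactant end to the product end, and state where the transition state lies and how high it stands.

The step, with labels on the reacting atoms, is `C/[N+:9]([CH2-:2])=[CH:8]\c1ccc([N+](=O)[O-])cc1.Cl[C:5]#[CH:6]>>C[N:9]1[CH2:2][C:5](Cl)=[CH:6][C@H:8]1c1ccc([N+](=O)[O-])cc1`. The step drawn here, read from left to right, is a 1,3-dipolar cycloaddition of an azomethine ylide to an alkyne.

The answer starts with the ylide at the reactant end. C2 is a methylene carbon with a formal negative charge. N9 bears a formal positive charge and a methyl group, and it is linked to both C2 and C8. C8 holds one hydrogen and carries the nitrophenyl group, whose nitro group stands para on the ring. In the alkyne, a triple bond joins C5 and C6; C5 bears the chlorine and C6 bears a hydrogen.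

The product as drawn is `C[N:9]1[CH2:2][C:5](Cl)=[CH:6][C@H:8]1c1ccc([N+](=O)[O-])cc1`. It contains a five-membered ring. Going round that ring, the atoms are N9, C2, C5, C6 and C8. The chlorine stays on C5, the nitrophenyl group stays on C8, the methyl group stays on N9, and the formal charges of the ylide are gone. Two bonds form: C8-C6 joins the carbon with the nitrophenyl group to the hydrogen-bearing end of the alkyne, and C2-C5 joins the methylene carbon to the chlorine-bearing end. C5 and C6 stay linked, by a double bond in the drawing, and the C8-N9 double bond becomes a single bond.

Two conventions come next. Throughout, unless something else is named, an energy here is an electronic energy at B3LYP-D3(BJ)/def2-SVP in the gas phase and a barrier is counted from the complex of the two partners. For the bonds, charges are IAO charges and bond orders are Wiberg bond orders in the IAO basis. The path has a single stage.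

How far apart do the atoms of C8-C6 and C2-C5 stand near the start of the path? In the calculation, 1% of the way along the stretch of the path in which the bonds change, the electronic energy at B3LYP-D3(BJ)/def2-SVP in the gas phase lies 2.7 kcal/mol above the complex of the two partners; C8-C6 measures 2.77 Å (bond order 0.06), C2-C5 measures 2.76 Å (0.06).

Where does the transition state lie? The transition state comes at 22% of the stretch of the path in which the bonds change.

How high is that saddle point? The climb comes out as a 5.1 kcal/mol barrier above the complex of the two partners, in electronic energy at B3LYP-D3(BJ)/def2-SVP in the gas phase. Beside it stands a 5.4 kcal/mol barrier above the complex of the two partners, in electronic energy at ωB97M-V/def2-TZVP//B3LYP-D3(BJ)/def2-SVP in the gas phase.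

Is this transition state early or late? Early or late is judged here by the bond orders: on average the two forming bonds have come 18% of their way at the transition state (early under 40%, late over 60%), which makes it early; the place on the way, in per cent of the stretch, is a second measure.

C8-C6 and C2-C5 are the bonds to read once again. In the calculation, 51% of the way along the stretch of the path in which the bonds change, the electronic energy at B3LYP-D3(BJ)/def2-SVP in the gas phase lies 9.6 kcal/mol below the complex of the two partners; C8-C6 measures 2.32 Å (bond order 0.47), C2-C5 measures 1.95 Å (0.68).

The point at 51% of that stretch is not the path's end: its energy stands 69.6 kcal/mol above the minimum at the product end of the path. The calculation gives a reaction energy that comes to -79.2 kcal/mol between the minima at the two ends of the path, in electronic energy at B3LYP-D3(BJ)/def2-SVP in the gas phase.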